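Let us put the step on the board and start with the groups that sit on the reacting atoms: `C[C:1](C)=[N+:8](c1cc(F)cc(F)c1)[BH3-:7]>>C[CH:1](C)[N:8](c1cc(F)cc(F)c1)[BH2:7]`. On the left, C1 carries two methyl groups and stands in a double bond to N8. N8 bears a formal positive charge, and besides C1 it holds B7 and a benzene ring with two fluorine atoms on it. The two fluorines stand meta to N8 on that ring. B7 bears a formal negative charge and three hydrogens, and H7 is one of these three. N8 and B7 are thus neighbours with opposite formal charges. On the right, C1 holds its two methyl groups and the former H7, N8 holds C1, B7 and the ring, and B7 keeps two hydrogens. All formal charges are gone from the drawing. Each side of the arrow carries the same atoms, so nothing leaves and nothing joins.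

The step drawn here, read from left to right, is a hydride shift from boron to carbon in the Lewis adduct of a borane and an imine. The step starts from the Lewis adduct of the borane and the imine, and the B-N bond stays; the saddle point and the path are computed here for that adduct alone, in the gas phase.

Now the bonds. H7-C1 forms and B7-H7 breaks. C1-N8 drops to a single bond. B7 and C1 are each bonded to N8, so H7 passes between two atoms that share a neighbour. The drawings leave two things open, the height of the climb and the place of the transition state on the path. Two conventions go on the board now.

For the whole discussion, unless the sentence names something else, read every energy as electronic energy at B3LYP-D3(BJ)/def2-SVP in the gas phase and every barrier as measured from the minimum at the reactant end of the path. By bond order is meant the Wiberg bond order in the IAO basis, by charge the IAO charge.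

We start with H7 and its two partners, B7 and C1. 1% of the way along the stretch of the path in which the bonds change, the electronic energy at B3LYP-D3(BJ)/def2-SVP in the gas phase lies 24.3 kcal/mol above the minimum at the reactant end of the path; H7-C1 measures 2.11 Å (bond order 0.05), B7-H7 measures 1.24 Å (0.88).

How high is the climb that H7 faces on this path? The calculation finds a 24.7 kcal/mol barrier in electronic energy above the minimum at the reactant end of the path at B3LYP-D3(BJ)/def2-SVP in the gas phase, with a 24.8 kcal/mol barrier in electronic energy above the minimum at the reactant end of the path at ωB97M-V/def2-TZVP//B3LYP-D3(BJ)/def2-SVP in the gas phase beside it.

Where does the transition state lie? The transition state comes at 10% of the stretch of the path in which the bonds change. The two forming and breaking bonds have made 11% of their change in bond order at the transition state, on average: by that measure (under 40% early, over 60% late) it is early; where it lies on the way, in per cent of the stretch, is another measure. The path has a single stage.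

Now we go back to H7, with C1 and B7 on either side of it. 97% of the way along the stretch of the path in which the bonds change, the electronic energy at B3LYP-D3(BJ)/def2-SVP in the gas phase lies 2.7 kcal/mol above the minimum at the reactant end of the path; H7-C1 measures 1.12 Å (bond order 0.87), B7-H7 measures 1.97 Å (0.05). The path goes on beyond the point at 97% of that stretch: the energy there is still 27.1 kcal/mol above the minimum at the product end of the path. For the step as a whole, the calculation gives a reaction energy that comes to -24.4 kcal/mol in electronic energy between the minima at the two ends of the path at B3LYP-D3(BJ)/def2-SVP in the gas phase.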